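Start with what you can read straight off the reactant, `COC[C:2](=[CH2:5])[CH2:7][S@+:9](C)[CH2-:1]`: S9 carries a formal positive charge and three carbon groups, namely a methyl group, the methylene carbon C1 with its formal negative charge, and the methylene carbon C7. The reaction as drawn ends at `COC[C:2]([CH2:5][CH2:1][S:9]C)=[CH2:7]`. The step drawn here, read from left to right, is a [2,3]-sigmatropic rearrangement of an allylic sulfonium or ammonium ylide.

What stands beyond C7? You come to C2, which bears no hydrogen. Its three neighbours are C7, the terminal methylene carbon C5, joined to it by the double bond, and the carbon of a methoxymethyl group. The atoms of that group carry no labels, and none of its bonds changes in this step. The methyl group on S9 is also a bystander. The reactant is drawn with a defined configuration at S9. Look at the charges too: the molecule is neutral overall, and its two opposite formal charges sit on the neighbouring atoms S9 and C1.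

Now, which bonds have to change? C1 has to reach C5, so the new C5-C1 bond forms. The C7-S9 bond breaks. The C5-C2 bond drops to a single bond, and C2-C7 rises to a double bond. That makes one bond formed and one broken. At the saddle point, the reacting atoms C1, S9, C7, C2 and C5 form a ring of five atoms.

What is new in the product? C5 now bears C1, and C7 is the terminal methylene carbon of the alkene. The sulfur is neutral and bears the methyl group and C1.

Geometries from B3LYP-D3(BJ)/def2-SVP; on them electronic energies in the gas phase, barriers from the reactant at its lowest located minimum. This step's barrier reads 4.3 kcal/mol at M06-2X/def2-TZVP and 5.3 kcal/mol at ωB97M-V/def2-TZVP, a move by +1.0 kcal/mol. In its class, 31 steps computed alike, the same change comes to +1.0 kcal/mol in the median and to between +0.5 kcal/mol and +1.5 kcal/mol in eight of ten: this step lies inside that span. For a next step of this class computed alike: add the class's median to the barrier at M06-2X/def2-TZVP and allow for 0.5 kcal/mol: in eight of ten or more of these steps the sum lay that near the barrier at ωB97M-V/def2-TZVP. On this step itself 4.3 kcal/mol with the median added gives 5.3 kcal/mol, 0.0 kcal/mol from the 5.3 kcal/mol at ωB97M-V/def2-TZVP: within that allowance; with nothing added the two barriers lie 1.0 kcal/mol apart; this step is one of the 31 steps counted.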